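What is in the molecules of this step, and which bonds differ between its two sides?

Start with the drawing: `CC[C@@:1]1(c2cc(F)cc(F)c2)[CH2:2][C:6](=O)[O:7]1>>CC[C:1](c1cc(F)cc(F)c1)=[O:7].O=[C:6]=[CH2:2]`. C1 carries an ethyl group and a phenyl ring with a fluorine atom on each of its two meta positions, and its remaining two neighbours are C2 and O7. C2 is a methylene carbon, bonded to C1 and C6. C6 is a carbonyl carbon: its doubly bonded oxygen has no label, and its two single bonds go to C2 and O7.

As drawn, from left to right, this step is a [2+2] cycloreversion of a beta-lactone to a ketene and a carbonyl compound.

The left side holds one molecule, a lactone whose ring has four members, three carbons and one oxygen. Its one stereocentre is C1, which bears four different groups. The right side holds two molecules. One is a ketone: C1 is its carbonyl carbon, O7 is its carbonyl oxygen, and the ethyl group and the fluorinated phenyl ring are its two carbon substituents. In that ketone C1 has three neighbours and carries no stereo mark. The other molecule is ketene itself, with C2 as its methylene end; C6 stands between C2 and the unlabelled oxygen and is double bonded to both.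

C2-C1 breaks, and O7-C6 breaks. C2-C6 rises to a double bond, and C1-O7 rises to a double bond. These two double bonds are the new bonds of the product side, and each joins atoms that were already neighbours in the ring.

The comparison is of electronic energies in the gas phase; reaction energies are differences between the separate, relaxed molecules of the two sides; one set of geometries, optimised at B3LYP-D3(BJ)/def2-SVP, serves both levels. This step's reaction energy is 25.8 kcal/mol at M06-2X/def2-TZVP and 27.8 kcal/mol at ωB97M-V/def2-TZVP; that is a shift of +2.0 kcal/mol. Among the 167 steps counted for this class, the median shift is +1.6 kcal/mol, with eight of ten between +1.0 kcal/mol and +2.1 kcal/mol; among those counted, this step lies inside that span. With a further step of this class in hand, the reaction energy at ωB97M-V/def2-TZVP is estimated as the one at M06-2X/def2-TZVP plus 1.6 kcal/mol, allowing 0.6 kcal/mol (how far the span above reaches from its median); what the margin covers is the shift's spread among the counted steps, not the error of either level. On this step: 25.8 kcal/mol plus 1.6 kcal/mol gives 27.4 kcal/mol, against 27.8 kcal/mol at ωB97M-V/def2-TZVP, a gap of 0.4 kcal/mol, inside the margin.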